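`C/[N+:3]([CH2-:6])=[CH:7]/c1ccc(F)cc1.C[C:8]#[C:4]Br`

The nitrogen N3 of `C/[N+:3]([CH2-:6])=[CH:7]/c1ccc(F)cc1` carries a methyl group and stands between two carbons. C6 is a bare methylene end, with two hydrogens and a formal negative charge. C7 holds one hydrogen and the fluorophenyl ring, and a double bond joins it to the positively charged N3. The partner, `C[C:8]#[C:4]Br`, is a short alkyne: C4 bears the bromine and C8 bears a methyl group. Neither molecule reads the same from both ends.

Which end meets which? Two ends on each side allow two pairings, and each pairing closes a five-membered ring through N3. On the path named bromo-bearing carbon at unsubstituted carbon, drawn as `C/[N+:3]([CH2-:6])=[CH:7]/c1ccc(F)cc1.C[C:8]#[C:4]Br>>C[N:3]1[CH2:6][C:4](Br)=[C:8](C)[C@H:7]1c1ccc(F)cc1`, C7-C8 forms and C6-C4 forms. The bromine then stands on the ring carbon next to the methylene group, and the methyl group stands next to the carbon with the aryl ring, as in `CC1=C(Br)CN(C)[C@@H]1c1ccc(F)cc1`. On the path named bromo-bearing carbon at substituted carbon, drawn as `C/[N+:3]([CH2-:6])=[CH:7]/c1ccc(F)cc1.C[C:8]#[C:4]Br>>C[N:3]1[CH2:6][C:8](C)=[C:4](Br)[C@H:7]1c1ccc(F)cc1`, C7-C4 forms and C6-C8 forms. Here the bromine stands next to the aryl-bearing carbon, as in `C[C:8]1=[C:4](Br)[C@@H:7](c2ccc(F)cc2)[N:3](C)[CH2:6]1`. On either path C7-N3 drops to a single bond, and the two alkyne carbons stay joined by a double bond in the ring.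

Which pairing should come out with the lower barrier? From the structures alone, the forecaster expected C6 to be the nucleophilic end of the pair on the mistaken premise that nothing should spread its charge, which in fact is shared with C7 by resonance. The forecaster reasoned that the bond from C6 would run ahead of the bond from C7. The forecaster thought that bromine would deactivate C4 and push the accepting coefficient onto C8. It reasoned that C6 should then prefer C8, and that C7 would close onto C4. The opposite pairing was thought to force the methylene end onto a carbon enriched by the halogen. The forecaster expected that the bromo-bearing carbon at substituted carbon path would have the lower barrier.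

Here the level is ωB97M-V/def2-TZVP//B3LYP-D3(BJ)/def2-SVP in the gas phase, energies are told in electronic energy and a barrier is measured from the separated molecules, save where something else is named. The blind forecast that the bromo-bearing carbon at substituted carbon path would have the lower barrier does not hold: the barrier in electronic energy above the separated molecules at ωB97M-V/def2-TZVP//B3LYP-D3(BJ)/def2-SVP in the gas phase on the bromo-bearing carbon at substituted carbon path, 2.3 kcal/mol, and that on the bromo-bearing carbon at unsubstituted carbon path, 1.7 kcal/mol, are about the same.

How far apart do the two saddle points lie? The barrier in electronic energy above the separated molecules at ωB97M-V/def2-TZVP//B3LYP-D3(BJ)/def2-SVP in the gas phase of the bromo-bearing carbon at unsubstituted carbon path and that of the bromo-bearing carbon at substituted carbon path lie 0.6 kcal/mol apart, which counts as about the same. The bromo-bearing carbon at unsubstituted carbon path and the bromo-bearing carbon at substituted carbon path lie too close to name a winner.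

What lies at the product side of each path? Each path ends in one of the five-membered rings drawn above. In the calculation, the reaction energy in electronic energy between the separate, relaxed molecules of the two sides at ωB97M-V/def2-TZVP//B3LYP-D3(BJ)/def2-SVP in the gas phase on the bromo-bearing carbon at substituted carbon path, -92.9 kcal/mol, and that on the bromo-bearing carbon at unsubstituted carbon path, -93.3 kcal/mol, are about the same.

What do the two transition states have in common? At each of them the reacting atoms form a ring of five atoms. By bond order is meant the Wiberg bond order in the IAO basis, by charge the IAO charge, at B3LYP-D3(BJ)/def2-SVP. On the position along the path, the transition state is early in both paths. The two paths are about the same in the mean share of their change in bond order that the two forming bonds have made, the charge on C7 and the charge on C6, all at the transition state.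

Where do the paths part? The question that separates them concerns the balance between the two forming bonds. The synchronicity at the transition state of the bromo-bearing carbon at unsubstituted carbon path, 0.80, is smaller than that at the transition state of the bromo-bearing carbon at substituted carbon path, 0.94. At the transition state of the bromo-bearing carbon at substituted carbon path, C6-C8 and C7-C4 are about equally far along.

And the alkyne carbons, which change their partners from one path to the other? They carry -0.24 e on C4 at the transition state of the bromo-bearing carbon at unsubstituted carbon path and -0.07 e on C8. The rival path has -0.24 e on C4 at the transition state of the bromo-bearing carbon at substituted carbon path and -0.07 e on C8.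

One question remains: what do the barriers look like with the method that supplied the geometries? The barrier in electronic energy above the separated molecules at B3LYP-D3(BJ)/def2-SVP in the gas phase on the bromo-bearing carbon at substituted carbon path, -0.2 kcal/mol, and that on the bromo-bearing carbon at unsubstituted carbon path, -0.9 kcal/mol, are about the same.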